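A: Take the drawn step: `N#CC[C:4]1([C:8](=[O:9])[N-:5][Cl:6])CCC1>>N#CC[C:4]1([N:5]=[C:8]=[O:9])CCC1.[Cl-:6]`. The left side holds a four-membered carbon ring. C4 belongs to that ring and carries a methylene arm ending in a cyano group, plus the carbonyl carbon C8. C8 holds O9 and N5, and N5 bears the negative charge and Cl6.

B: What is the step called?

A: The step drawn here, read from left to right, is a Hofmann rearrangement of an N-haloamide anion to an isocyanate and a halide ion.

B: Which bonds have to change?

A: C4-N5 forms, while C4-C8 and N5-Cl6 break. C8-N5 rises to a double bond, and Cl6 leaves as chloride.

B: Does all of this happen in one event?

A: The path has a single stage, and its saddle point has a single imaginary frequency of 462i cm-1. The path starts with C4-C8 at 1.54 Å at the reactant end of the path and N5-Cl6 at 1.81 Å. The optimised saddle point has C4-N5 at 2.12 Å and C4-C8 at 1.76 Å and N5-Cl6 at 2.42 Å at the transition state. Charges are IAO charges and bond orders are Wiberg bond orders in the IAO basis, at B3LYP-D3(BJ)/ma-def2-SVP (with p functions on hydrogen).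

B: Which moves first, N5-Cl6 or C4-N5?

A: Along the path N5-Cl6 changes before C4-N5. Bond by bond, N5-Cl6 has made 65% of its change in bond order at the transition state, C4-C8 has made 41% of its change in bond order and C4-N5 has made 24% of its change in bond order.

B: Where does that place the saddle point?

A: On average the three forming and breaking bonds stand at 43% of their change in bond order, and the saddle point is central.

B: What of the two breaking bonds, read as bond orders?

A: The bond order of N5-Cl6 at the transition state, 0.32, is smaller than that of C4-C8, 0.54.

B: And the links around C8 that stay?

A: The saddle point has a C8-N5 bond order of 1.76 at the transition state and a C8-O9 bond order of 1.59.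

B: Where does the charge go?

A: Cl6 is the first place to look: the calculation has -0.14 e on Cl6 at the reactant end of the path, then -0.71 e on Cl6 at the transition state. Its neighbour has -0.54 e on N5 at the reactant end of the path, then -0.34 e on N5 at the transition state.

B: How high is the climb, and where does the step end?

A: What follows is enthalpy at PBE0-D3(BJ)/def2-TZVP on geometries from B3LYP-D3(BJ)/ma-def2-SVP (with p functions on hydrogen) in a conductor-like polarizable continuum model of water, with each barrier counted from the minimum at the reactant end of the path, wherever nothing else is named; the geometries were optimised in that medium too. The calculation gives a barrier of 19.6 kcal/mol above the minimum at the reactant end of the path, in enthalpy at PBE0-D3(BJ)/def2-TZVP//B3LYP-D3(BJ)/ma-def2-SVP (with p functions on hydrogen) in a conductor-like polarizable continuum model of water. The step closes with a reaction energy that comes to -40.0 kcal/mol between the minima at the two ends of the path, in enthalpy at PBE0-D3(BJ)/def2-TZVP//B3LYP-D3(BJ)/ma-def2-SVP (with p functions on hydrogen) in a conductor-like polarizable continuum model of water.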